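`CC(=O)OC[N+:10](=[CH2:6])[CH-:1][CH:4]=[C:3](C)[CH3:2]>>CC(=O)OC[N:10]([CH3:6])/[CH:1]=[CH:4]\[C:3](C)=[CH2:2]`

`C[C:3](=[CH:4][CH-:1][N+:10](c1ccc([N+](=O)[O-])cc1)=[CH2:6])[CH3:2]>>C[C:3](/[CH:4]=[CH:1]\[N:10](c1ccc([N+](=O)[O-])cc1)[CH3:6])=[CH2:2]`

Read from left to right, both reactions drawn here are of one class: each is a [1,6] shift of hydrogen from a methyl group, cis to the dipole on the far carbon of the vinyl group, to the methylene end of a vinyl azomethine ylide, giving an N-methyl-1-aminodiene.

The two reactions differ in one group: N10 carries an acetoxymethyl group in the acetoxymethyl member and a 4-nitrophenyl group in the 4-nitrophenyl member. In the acetoxymethyl member a methylene carbon joins N10 to the oxygen of an acetate ester; in the 4-nitrophenyl member N10 is bonded directly to a benzene ring that bears a nitro group para to it. The rest of each reactant is common to both. N10 bears a formal positive charge and is doubly bonded to the methylene carbon C6; its third neighbour, C1, bears a formal negative charge. C1 is joined to C4, C4 is doubly bonded to C3, and C3 carries two methyl groups, one of which is C2 with the hydrogen H2. In both reactions H2-C6 forms and H2-C2 breaks, at the two ends of the chain C2, C3, C4, C1, N10, C6. C2-C3 rises to a double bond, C3-C4 drops to a single bond, C4-C1 rises to a double bond, and N10-C6 drops to a single bond. The varied group stands on N10, an end of N10-C6 and the neighbour of C6, the atom that receives H2. Each product is neutral: C6 is now a methyl group on N10, and C1, C4, C3 and C2 form a diene, with N10 and C3 cis across C4-C1.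

The zero of both barriers is the reactant at its lowest located minimum; each structure is the one optimised at B3LYP-D3(BJ)/def2-SVP, whatever the level of its energy; electronic energy and the gas phase apply to every barrier here; two barriers that lie 1.0 kcal/mol or less apart count as too close to call. The acetoxymethyl member's barrier stands at 5.5 kcal/mol and the 4-nitrophenyl member's at 6.0 kcal/mol at M06-2X/def2-TZVP; the gap, 0.5 kcal/mol, is too close to call. At ωB97M-V/def2-TZVP the calculation gives 4.2 kcal/mol for the acetoxymethyl member and 5.6 kcal/mol for the 4-nitrophenyl member; the gap is 1.4 kcal/mol, and the lower barrier is the acetoxymethyl member's. Between M06-2X/def2-TZVP and ωB97M-V/def2-TZVP the two barriers move by -1.3 kcal/mol (the acetoxymethyl member) and -0.4 kcal/mol (the 4-nitrophenyl member); with its sign, as the 4-nitrophenyl member's barrier less the acetoxymethyl member's, the gap reads +0.5 kcal/mol and then +1.4 kcal/mol: a move of 0.9 kcal/mol. Taking the counted pairs of the class together, 41 pairs of 49 reactions, by size, the median move is 0.4 kcal/mol for a barrier and 0.3 kcal/mol for a gap, and eight gaps of ten move by 0.6 kcal/mol or less; among the 22 pairs with a called gap at M06-2X/def2-TZVP the order is the same at ωB97M-V/def2-TZVP for 21, the other way round for none and too close to call for 1; this pair is among those counted. Should a further pair of this class come up, carry the gap over from M06-2X/def2-TZVP to ωB97M-V/def2-TZVP unchanged and allow 0.6 kcal/mol, which covers eight cases of ten; against a gap's 0.3 kcal/mol, a barrier's own median move is 0.4 kcal/mol: more, but not twice as much; these numbers leave aside how near either level comes to the truth. For this pair the gap's move is 0.9 kcal/mol: beyond the 0.6 kcal/mol that covers eight cases of ten; at M06-2X/def2-TZVP the two are too close to call; at ωB97M-V/def2-TZVP the acetoxymethyl member has the lower barrier.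

How often such an estimate holds was counted on some computed cases of the class; for further cases it may hold less often.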